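On the left of `C[C:8]1=[N+:6]([O-:5])CCC1.COCC[C:4]#[CH:2]>>COCC[C:4]1=[CH:2][O:5][N:6]2CCC[C@@:8]21C`, C8 carries a methyl group and belongs to a ring of five atoms. Its neighbour N6 has the formal positive charge and holds O5, which has the formal negative charge. On the alkyne, C4 carries a two-carbon chain that ends in a methoxy group, and C2 is the terminal carbon with its one hydrogen.

Which bonds must change? Two bonds form, C8-C4 and O5-C2, while C8-N6 drops to a single bond and C2-C4 drops from a triple to a double bond. The methyl-bearing C8 meets the chain-bearing C4, while O5 meets the terminal C2.

The step drawn here, read from left to right, is a 1,3-dipolar cycloaddition of a nitrone to an alkyne.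

Where was the saddle point found? It and the minima on both sides were optimised at B3LYP-D3(BJ)/def2-SVP, and every other level below is a single point on those geometries. At the saddle point the reacting atoms form a ring of five atoms. The structures leave two questions open: how high is the barrier of this step, and how far does that number differ from level to level?

The differences come first. The setting, unless another is named: electronic energy, B3LYP-D3(BJ)/def2-SVP, the gas phase, with a barrier measured from the separated molecules. Three other levels are taken in turn against the geometry's own. With B3LYP-D3(BJ)/def2-SVP as the reference, PBE0-D3(BJ)/def2-TZVP//B3LYP-D3(BJ)/def2-SVP gives a barrier, counted from the separated molecules, that is 4.9 kcal/mol higher, in electronic energy in the gas phase. For the second single point, with B3LYP-D3(BJ)/def2-SVP as the reference, ωB97M-V/def2-TZVP//B3LYP-D3(BJ)/def2-SVP gives a barrier, counted from the separated molecules, that is 5.5 kcal/mol higher, in electronic energy in the gas phase. For the third, with B3LYP-D3(BJ)/def2-SVP as the reference, ωB97X-D/def2-TZVP//B3LYP-D3(BJ)/def2-SVP gives a barrier, counted from the separated molecules, that is 8.6 kcal/mol higher, in electronic energy in the gas phase.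

How high is the barrier itself at each level, taken in the same order? On the geometries optimised at B3LYP-D3(BJ)/def2-SVP, the saddle point's and those of the minima on both sides, the barrier in electronic energy above the separated molecules in the gas phase comes to 8.5 kcal/mol at B3LYP-D3(BJ)/def2-SVP, 13.4 kcal/mol at PBE0-D3(BJ)/def2-TZVP, 14.0 kcal/mol at ωB97M-V/def2-TZVP and 17.1 kcal/mol at ωB97X-D/def2-TZVP.

What lies between the two ends of the step? Here the comparison runs from the separated molecules on the left to the relaxed product on the right. The calculation begins with a reaction energy of -45.0 kcal/mol in electronic energy between the separate, relaxed molecules of the two sides at B3LYP-D3(BJ)/def2-SVP in the gas phase. Beside it stands a reaction energy of -44.7 kcal/mol in electronic energy between the separate, relaxed molecules of the two sides at PBE0-D3(BJ)/def2-TZVP//B3LYP-D3(BJ)/def2-SVP in the gas phase. The next single point yields a reaction energy of -45.4 kcal/mol in electronic energy between the separate, relaxed molecules of the two sides at ωB97M-V/def2-TZVP//B3LYP-D3(BJ)/def2-SVP in the gas phase. The third of them has a reaction energy of -42.3 kcal/mol in electronic energy between the separate, relaxed molecules of the two sides at ωB97X-D/def2-TZVP//B3LYP-D3(BJ)/def2-SVP in the gas phase.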